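Methoxy member: `COC(=O)[N-:2][N+:9](C)=[CH2:3].N#CC[C:4]#[CH:5]>>COC(=O)[N:2]1[N:9](C)[CH2:3][C:4](CC#N)=[CH:5]1`

Trifluoromethyl member: `C[N+:9](=[CH2:3])[N-:2]C(=O)C(F)(F)F.N#CC[C:4]#[CH:5]>>C[N:9]1[CH2:3][C:4](CC#N)=[CH:5][N:2]1C(=O)C(F)(F)F`

Taken from left to right as drawn, the one reaction is a 1,3-dipolar cycloaddition of an azomethine imine to an alkyne and so is the other.

One swap separates the two drawings: where the methoxy member has a methoxy group on the carbonyl carbon, the trifluoromethyl member has a trifluoromethyl group. Everything else in these notes on the drawings goes for both members. Left-hand side: two molecules. One is an azomethine imine: N9 carries a positive charge, a methyl group and a double bond to the methylene carbon C3, and its single bond runs to N2, which carries a negative charge and the carbonyl group. The other is a terminal alkyne, C4 triple-bonded to C5, with C5 carrying hydrogen and C4 a cyanomethyl group. Right-hand side: one neutral molecule, a five-membered ring with two neighbouring nitrogens. The new bonds are C3-C4 and N2-C5, closing the cycle N2, N9, C3, C4, C5. No pair of atoms loses its connection. C3-N9 drops to a single bond, and C4-C5, triple on the left, is a double bond on the right. The formal charges on N2 and N9 are gone. The changed group stays on the carbonyl carbon on both sides, and that carbon is bonded to N2. So the group sits further off: neither on an atom whose bonds change nor next to one, with the carbonyl carbon between it and N2.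

Structures are not part of the comparison: reactants and products are the gas-phase ones in both media; right-hand side less left-hand side, taken between the separate, relaxed molecules of the two sides: that is either member's reaction energy; only the medium changes; the reaction energies stay electronic and at B3LYP-D3(BJ)/def2-SVP; reaction energies are ranked with their signs, the more negative being the lower, and not ranked at 1.0 kcal/mol or less apart.

The methoxy member has a reaction energy of -71.4 kcal/mol in the gas phase, the trifluoromethyl member one of -62.9 kcal/mol; the difference comes to 8.5 kcal/mol, and the lower value belongs to the methoxy member.

For the reaction energy in a conductor-like polarizable continuum model of toluene the calculation returns -68.2 kcal/mol for the methoxy member and -59.9 kcal/mol for the trifluoromethyl member; the methoxy member's reaction energy is the lower of the two, by 8.3 kcal/mol.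

The difference, the trifluoromethyl member's reaction energy less the methoxy member's, is itself a reaction energy: that of a formal exchange, the trifluoromethyl member's reaction run forwards and the methoxy member's run backwards.

As the medium changes, the methoxy member's reaction energy shifts by +3.2 kcal/mol, the trifluoromethyl member's by +3.0 kcal/mol; with its sign, the difference is +8.5 kcal/mol before and +8.3 kcal/mol after the change, 0.2 kcal/mol apart.

From 92 reactions of this class 79 pairs were formed and counted: a reaction energy shifts by 2.9 kcal/mol in the median, a difference by 0.4 kcal/mol (sizes only); eight in ten differences change by 1.0 kcal/mol at most; of 55 pairs with a lower member in the gas phase, that member is still the lower in the conductor-like model of toluene in 54, the other one in none, and the call is too close in 1; that count includes this pair.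

On a further pair from this class, take the difference in the conductor-like model of toluene to be its value in the gas phase: within 1.0 kcal/mol of that value eight times out of ten; of the 55 ranked pairs the ranking survives in 54; for a single reaction energy the median shift is 2.9 kcal/mol, two times the difference's 0.4 kcal/mol or more; the accuracy of the continuum model is not what these counts test.

The rule, applied to this pair, misses by 0.2 kcal/mol, within the 1.0 kcal/mol allowed; the methoxy member stays the lower member, in the gas phase and in the conductor-like model of toluene.

How often such an estimate holds was counted on some computed cases of the class; for further cases it may hold less often.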